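A: On the left of `O=[S@:7]1[O:1][CH2:5][CH:2]=[CH:4][C@@H:3]1c1ccncc1>>O=[S:7]=[O:1].c1cc(/[CH:3]=[CH:4]\[CH:2]=[CH2:5])ccn1`, C3 carries a pyridyl group and is bonded to S7, which bears an exocyclic oxygen and O1. O1 is bonded to the methylene carbon C5, and a double bond joins C2 and C4 in the six-membered ring.

B: What must change across the arrow?

A: C3-S7 and C5-O1 break. C3-C4 rises to a double bond, C4-C2 drops to a single bond, C2-C5 rises to a double bond, and O1-S7 rises to a double bond.

As drawn, from left to right, this step is a retro-hetero-Diels-Alder loss of sulfur dioxide from a sultine to a diene.

B: Reading only those structures, what would a forecaster have said?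

A: The forecaster reasoned that both breaking bonds were weak, so the barrier should be low. The forecaster expected sulfur dioxide with its strong sulfur-oxygen bonds to stabilise the products. It reasoned that the pyridyl group would conjugate with the new diene. The separated products should still lie above the ring in electronic energy.

B: How high does the climb go?

A: What follows is electronic energy at ωB97M-V/def2-TZVP on geometries from B3LYP-D3(BJ)/def2-SVP in the gas phase wherever nothing else is named, with each barrier counted from the reactant at its lowest located minimum. This step's numbers are for its endo transition state. The calculation arrives at a barrier in electronic energy above the reactant at its lowest located minimum at ωB97M-V/def2-TZVP//B3LYP-D3(BJ)/def2-SVP in the gas phase that comes to 28.6 kcal/mol. The blind forecast of 19.0 kcal/mol for the barrier in electronic energy above the reactant at its lowest located minimum at ωB97M-V/def2-TZVP//B3LYP-D3(BJ)/def2-SVP in the gas phase lies 9.6 kcal/mol under the calculated value.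

B: That count starts from the lowest minimum of the reactant. What about the minimum at the reactant end of the path?

A: That starting point yields a barrier in electronic energy above the minimum at the reactant end of the path at ωB97M-V/def2-TZVP//B3LYP-D3(BJ)/def2-SVP in the gas phase that comes to 28.6 kcal/mol.

B: Now keep the geometries and vary the level.

A: On the geometries optimised at B3LYP-D3(BJ)/def2-SVP, the saddle point's and those of the minima on both sides, the barrier in electronic energy above the reactant at its lowest located minimum in the gas phase comes to 22.5 kcal/mol at B3LYP-D3(BJ)/def2-SVP, 21.6 kcal/mol at B3LYP-D3(BJ)/6-31G(d), 32.0 kcal/mol at M06-2X/6-31G(d), 28.5 kcal/mol at M06-2X/def2-TZVP and 28.6 kcal/mol at ωB97M-V/def2-TZVP.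

B: And each shift against the geometry's own level?

A: First comes this one: in electronic energy in the gas phase, the change from B3LYP-D3(BJ)/def2-SVP to B3LYP-D3(BJ)/6-31G(d)//B3LYP-D3(BJ)/def2-SVP moves the barrier, counted from the reactant at its lowest located minimum, by 0.9 kcal/mol, which counts as about the same.

B: The other two?

A: In electronic energy in the gas phase, the change from B3LYP-D3(BJ)/def2-SVP to M06-2X/6-31G(d)//B3LYP-D3(BJ)/def2-SVP raises the barrier, counted from the reactant at its lowest located minimum, by 9.5 kcal/mol. In electronic energy in the gas phase, the change from B3LYP-D3(BJ)/def2-SVP to M06-2X/def2-TZVP//B3LYP-D3(BJ)/def2-SVP raises the barrier, counted from the reactant at its lowest located minimum, by 6.0 kcal/mol.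

B: Does a continuum solvent change things?

A: One solvent first: going from the gas phase to a conductor-like polarizable continuum model of acetonitrile at B3LYP-D3(BJ)/def2-SVP, in electronic energy, moves the barrier, counted from the reactant at its lowest located minimum, by 0.1 kcal/mol, which counts as about the same, and going from the gas phase to the SMD (solvation model based on density) continuum model of acetonitrile at B3LYP-D3(BJ)/def2-SVP, in electronic energy, moves the barrier, counted from the reactant at its lowest located minimum, by 0.2 kcal/mol, which counts as about the same.

B: And the second solvent?

A: Going from the gas phase to a conductor-like polarizable continuum model of toluene at B3LYP-D3(BJ)/def2-SVP, in electronic energy, moves the barrier, counted from the reactant at its lowest located minimum, by 0.1 kcal/mol, which counts as about the same, and going from the gas phase to the SMD (solvation model based on density) continuum model of toluene at B3LYP-D3(BJ)/def2-SVP, in electronic energy, moves the barrier, counted from the reactant at its lowest located minimum, by 0.1 kcal/mol, which counts as about the same.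

B: Where does the step end up?

A: The path closes with a reaction energy in electronic energy between the minima at the two ends of the path at B3LYP-D3(BJ)/def2-SVP in the gas phase that comes to 9.7 kcal/mol. The calculation also holds a reaction energy in electronic energy between the minima at the two ends of the path at ωB97M-V/def2-TZVP//B3LYP-D3(BJ)/def2-SVP in the gas phase that comes to 7.9 kcal/mol. Separation leaves a reaction energy in electronic energy between the separate, relaxed molecules of the two sides at ωB97M-V/def2-TZVP//B3LYP-D3(BJ)/def2-SVP in the gas phase that comes to 8.2 kcal/mol. The blind forecast of 4.0 kcal/mol for the reaction energy in electronic energy between the separate, relaxed molecules of the two sides at ωB97M-V/def2-TZVP//B3LYP-D3(BJ)/def2-SVP in the gas phase lies 4.2 kcal/mol under the calculated value.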